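Bonds to make, in `[CH:9]#[N+:7][CH2-:8].Fc1cc(F)cc([C:4]#[N:1])c1>>Fc1cc(F)cc([C:4]2=[N:1][CH2:8][N:7]=[CH:9]2)c1`: C9-C4 and C8-N1, with none to break. As drawn, from left to right, this step is a 1,3-dipolar cycloaddition of a nitrile ylide to a cyano group. The ylide `[CH:9]#[N+:7][CH2-:8]` is a three-atom chain. C9 carries one hydrogen and is triple-bonded to N7; N7 has the formal positive charge and a single bond to C8; C8 is a methylene end with the formal negative charge. The nitrile `[N:1]#[C:4]c1cc(F)cc(F)c1` is a benzene ring with two fluorines, both meta to the cyano group. In that group C4 is triple-bonded to N1, C4 bears the aryl ring, and N1 is terminal, bonded to C4 alone. Pairing the ends: C9 goes with C4, and C8 goes with N1. C9-C4 forms as a new carbon-carbon bond, and C8-N1 forms as a new carbon-nitrogen bond. C4-N1 drops to a double bond, and the triple bond of the ylide is drawn double in the product as well. New in the product is a five-membered ring of C4, N1, C8, N7 and C9, with no formal charges left. C4 now bears the aryl ring, and C8 is a methylene between N1 and N7.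

B3LYP-D3(BJ)/def2-SVP for energies, geometries and harmonic frequencies alike, ideal gases at 298.15 K and 1 atm each; in this class two molecules meet at the saddle point, and barriers count from the separated molecules. A free energy of activation holds more than the electronic barrier: the changes in zero-point energy and thermal enthalpy, and the entropy change times minus the temperature. This step has an electronic barrier of 5.2 kcal/mol; in free energy it stands at 17.1 kcal/mol: a correction of +11.9 kcal/mol. +11.0 kcal/mol is the entropy term by itself: where two molecules moved and turned freely, one unit does so at the saddle point, and the rest has become vibration. Over 34 counted steps of the class: a median correction of +13.3 kcal/mol, +12.7 kcal/mol to +14.2 kcal/mol for four in five; this step's correction lies under that range. Adding 13.3 kcal/mol to the electronic barrier of each of these steps gave the one in free energy to within 0.9 kcal/mol in at least four cases in five: the margin to keep. Here: 5.2 kcal/mol plus 13.3 kcal/mol makes 18.5 kcal/mol, against 17.1 kcal/mol computed: 1.4 kcal/mol apart, outside the margin.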